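Two bonds to make and two double bonds to cut down to single ones, all at the atoms labelled in `CC(Cl)=[C:7]=[O:6].CC(C)[C:2](C)=[C:3]=O>>C/C(Cl)=[C:7]1/[O:6][C:3](=O)[C@@:2]1(C)C(C)C`. C2-C7 forms, a new carbon-carbon bond, and C3-O6 forms, a new carbon-oxygen bond. C2-C3 drops to a single bond, and C7-O6 drops to a single bond.

On the left stands `CC(Cl)=[C:7]=[O:6]`, a ketene whose end carbon carries a methyl group and a chlorine. Its central carbon is C7 and its oxygen is O6. On the right stands `C[C:2](=[C:3]=O)C(C)C`, another ketene, whose end carbon C2 carries a methyl group and an isopropyl group. Its central carbon is C3, and the oxygen on C3 has no label of its own. So each partner puts one double bond on the table: the chlorine ketene its C7-O6 double bond, the isopropyl ketene its C2-C3 double bond. The other double bond of each ketene comes through as drawn: the one from C7 to the carbon bearing chlorine, and the one from C3 to its oxygen.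

The product is `C/C(Cl)=[C:7]1/[O:6][C:3](=O)[C@@:2]1(C)C(C)C`, and it has a four-membered ring of three carbons and one oxygen. Going round, C2 is bonded to C3, C3 to O6, O6 to C7, and C7 to C2. C3 is now the carbonyl carbon of a lactone, with O6 in the ring and its own oxygen outside it. C7 is now an alkene carbon, double-bonded to the carbon with the methyl group and the chlorine, and that double bond stands outside the ring. C2 is now a quaternary carbon, bearing C3, C7, the methyl group and the isopropyl group, and the drawing gives it a defined configuration. Every atom of both ketenes ends up in this one product, with nothing lost along the way. What does it cost to bring the two ketenes to this ring?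

Energies are electronic, at B3LYP-D3(BJ)/def2-SVP; the barrier is counted from the complex of the two partners; each number in a solvent rests on single points at the gas-phase geometries and is set against the gas phase; 0.5 kcal/mol or less counts as about the same. For this pair of ketenes the calculation finds a barrier of 22.1 kcal/mol in the gas phase. Acetonitrile lowers the barrier by 9.1 kcal/mol in the conductor-like model and lowers it by 8.9 kcal/mol in SMD. Toluene lowers the barrier by 4.7 kcal/mol in the conductor-like model and lowers it by 3.8 kcal/mol in SMD. Of the two solvents in the conductor-like model, acetonitrile gives the lower barrier, by 4.4 kcal/mol. The charges are IAO charges. The labelled atoms are C2 and C3 of the isopropyl ketene and C7 and O6 of the chlorine ketene as drawn: C2-C7 forms, C3-O6 forms, C2-C3 drops to a single bond, and C7-O6 drops to a single bond. At the transition state the labelled atoms bear 0.12 e more charge, signs aside, than at the reactant end of the path. Take 100 steps computed alike whose labelled atoms bear over 0.10 e more charge, signs aside, at the transition state: acetonitrile in the conductor-like model lowers the barrier in 71 of them, leaves it about the same in 20 and raises it in 9; this step is among the 71 with the lower barrier; in SMD acetonitrile lowers this step's barrier.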